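The forecaster thought at the outset of the boron atom and of the carbon ring that bears it. The step as drawn is `C1CC1[B:3](C1CC1)[C@H:7]1[CH:8]=[CH:4][CH:2]=[CH:5]1>>C1CC1[B:3](C1CC1)[C@H:8]1[CH:4]=[CH:2][CH:5]=[CH:7]1`.

The step drawn here, read from left to right, is a [1,5]-sigmatropic shift of a boryl group around a cyclopentadiene ring.

The molecules on the two sides of this step are the same, though atoms have changed places: the step is degenerate.

What can be read off the drawing? The ring has five carbon atoms, and the boron atom B3 carries two cyclopropyl groups. C7 is the saturated ring carbon, and it bears B3. C8 is its neighbour in the ring. B3-C7 breaks and the new bond B3-C8 forms.

What should the saddle point look like? The forecaster reasoned that the transition state must lie at the exact middle of the path because reactant and product are one compound. It pictured B3 bridging C7 and C8 at equal distances. The forecaster concluded that the position should be central.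

How long should the two partial bonds be? The forecaster reasoned that each should be stretched from an ordinary boron-carbon single bond. It expected one common length for both.

How high should the barrier be? The forecaster reasoned that the diene part of the ring should donate electron density into the empty orbital of boron at the bridge. It argued that this donation should ease the partial breaking of the boron-carbon bond. The forecaster thought that the two cyclopropyl groups might release electron density into the same orbital and raise the barrier slightly. The forecaster inferred its figure from these two points.

What kind of path does the calculation give? The saddle point has a single imaginary frequency of 288i cm-1, and along the path the bonds change in one stage.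

Now the two boron-carbon distances. The breaking bond begins with B3-C7 at 1.61 Å at the reactant end of the path and reaches B3-C7 at 1.83 Å at the transition state. The forecast of 1.90 Å for B3-C7 was 0.07 Å too long, which counts as a hit. The forming bond shows B3-C8 at 1.62 Å at the product end of the path and B3-C8 at 1.76 Å at the transition state. The forecast of 1.90 Å for B3-C8 was 0.14 Å too long, which counts as a hit. B3-C8 at the transition state, 1.76 Å, is shorter than B3-C7, 1.83 Å.

How far have the bonds come at the saddle point? By bond order is meant the Wiberg bond order in the IAO basis, by charge the IAO charge, at B3LYP-D3(BJ)/def2-SVP. The calculation has a B3-C8 bond order of 0.57 at the transition state and a B3-C7 bond order of 0.49. B3-C8 stands at 61% of its change in bond order, and B3-C7 stands at 49% of its change in bond order. Of the stretching of the two forming and breaking bonds in the imaginary mode, B3-C8 makes up 39%.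

The ring takes part as well. C7-C5 and C4-C2 rise to double bonds, and C8-C4 and C2-C5 drop to single bonds. The saddle point carries a C7-C5 bond order of 1.32 at the transition state and a C4-C2 bond order of 1.47. Its remaining two ring bonds carry a C8-C4 bond order of 1.26 and a C2-C5 bond order of 1.42.

Where on the path does the saddle point lie, then? On average the two forming and breaking bonds stand at 55% of their change in bond order. The two bonds also show a synchronicity of 0.89 at the transition state. The blind forecast that the transition state would be central holds: this is a central transition state.

What remains is the energy. The level is ωB97M-V/def2-TZVP//B3LYP-D3(BJ)/def2-SVP in the gas phase and the energies are given in free energy (low modes after Grimme, 1 M), unless something else is named; a barrier is counted from the reactant at its lowest located minimum. The two sides of the step stand at a reaction energy of 0.0 kcal/mol in free energy (low modes after Grimme, 1 M) between the separate, relaxed molecules of the two sides at ωB97M-V/def2-TZVP//B3LYP-D3(BJ)/def2-SVP in the gas phase. The climb to the saddle point comes out as a barrier of 7.4 kcal/mol in free energy (low modes after Grimme, 1 M) above the reactant at its lowest located minimum at ωB97M-V/def2-TZVP//B3LYP-D3(BJ)/def2-SVP in the gas phase. The blind forecast of 11.0 kcal/mol for the barrier in free energy (low modes after Grimme, 1 M) above the reactant at its lowest located minimum at ωB97M-V/def2-TZVP//B3LYP-D3(BJ)/def2-SVP in the gas phase was 3.6 kcal/mol too high.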